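What barrier, and what lengths of the changing bonds at the saddle point, belong to the step `C(CC[N:9](C)Cc1nccn1-c1ccc(N2CC[C@@H](NS(=O)(=O)/C=C/c3ccc(Cl)s3)C2=O)c(c1)F)[CH2:2][Br:3]>>Fc1c(N2CC[C@H](C2=O)NS(=O)(=O)/C=C/c2sc(Cl)cc2)ccc(c1)-n1ccnc1C[N+:9]1([CH2:2]CCC1)C.[Br-:3]`? The forecaster saw the structures, the two bonds that change, the level, the medium and what was asked; it saw no number of the calculation.

What happens here is a displacement of bromide by an amine of the same chain, which closes a ring.

In the reactant, N9 carries a methyl group, a methylene linked to an imidazole ring, and a chain of four carbons whose terminal carbon, C2, bears Br3. The long remainder of the molecule, an imidazole ring joined to a fluorinated benzene ring and beyond that a lactam with a sulfonamide, appears unchanged on both sides. The product holds a five-membered ring with a positively charged nitrogen, beside a bromide ion. The bond N9-C2 forms, and the bond C2-Br3 breaks.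

The forecaster reasoned that N9 would attack C2 from the back side. It thought N9 fairly nucleophilic, and it thought the imidazolylmethyl arm would withdraw a little electron density. It assumed the reactant would lie pre-organised for attack. The forecaster expected the tether to bend the nitrogen-carbon-bromine angle somewhat away from linear. It reasoned that a neutral molecule would turn into an ion pair, and it judged that separation of charge costly in the gas phase. Bromide should be a good leaving group, and the weak carbon-bromine bond should keep the barrier down. The forecaster expected the departing bromide to gain a little stabilisation from nearby hydrogens and the imidazole ring. From these points it inferred a figure for the barrier. For the geometry, it expected a late transition state. It pictured the carbon-bromine bond as strongly stretched, and it pictured the forming nitrogen-carbon bond as fairly advanced. It guessed a length for each.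

The source of the coordinates and energies is OrbMol v2, a neural network potential. The scale is gas-phase electronic energy, from the path's first minimum.

The step comes with a -4.7 kcal/mol reaction energy between the minima at either end, the products lying together as an ion pair. Its transition state presents a barrier of 17.6 kcal/mol. The blind forecast of 22.0 kcal/mol for the barrier lay 4.4 kcal/mol too high. The barrier rests on one initial conformer.

GFN2-xTB gave the Wiberg bond orders. The transition state carries an N9-C2 bond order of 0.26 in the transition state and a C2-Br3 bond order of 0.61.

Now the breaking bond. The optimised reactant has a C2-Br3 distance of 1.97 Å at the reactant end of the path, and the saddle point has C2-Br3 at 2.42 Å in the transition structure. The forecast of 2.58 Å for C2-Br3 proved 0.16 Å too long.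

The forming bond remains. The product shows N9-C2 measuring 1.54 Å at the end of the path, and the saddle point shows N9-C2 of length 2.16 Å at the saddle point. The forecast of 2.10 Å for N9-C2 lay 0.06 Å too short. By both the bond orders and the lengths, the transition state lies earlier than the forecaster expected. The potential stands in for ωB97M-V/def2-TZVPD.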